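Note to self, groups straight off the drawing: `CCC/[C:5](=[N:7]\C)[C:8](C)=[N+:9]=[N-:1]>>CCC[c:5]1[n:7](C)[n:1][n:9][c:8]1C`. As drawn, from left to right, this step is a ring closure of an alpha-diazoimine to a 1,2,3-triazole. C5 carries the propyl group and is joined by a double bond to N7, and N7 carries a methyl group. Across that double bond, the methyl group on N7 and the propyl group on C5 stand on the same side, which puts C8 on the opposite side from that methyl group. C8 is attached to C5 through a single bond, carries a methyl group of its own, and is double-bonded to N9. N9 is double-bonded in turn to N1, the terminal nitrogen of the diazo unit. Formal charges as drawn: plus on N9, minus on N1. Neither C5 nor C8 has a hydrogen on it, and none of the three nitrogens has one either. Read along the backbone, five atoms line up in an open chain: N7, C5, C8, N9, N1. N7 and N1 are the two ends of that chain, with a methyl group on N7 and no substituent on N1.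

What has to change: N7-N1 forms, and it is the one new bond between the two chain ends. C5-C8, single in the reactant, rises to a double bond in the ring drawn with alternating bonds. N7-C5 drops to a single bond, and so does C8-N9. N1 stays bonded to N9. No atom enters or leaves, and the propyl and methyl groups stay where they are. The new bond closes a ring of five atoms in `CCC[c:5]1[c:8](C)[n:9][n:1][n:7]1C`, the formal charges are gone, and N7 now bears its methyl group and two ring bonds, to C5 and N1.

Electronic energies in the gas phase, barriers from the reactant at its lowest located minimum; both levels on geometries from B3LYP-D3(BJ)/def2-SVP. This step's barrier reads 10.7 kcal/mol at M06-2X/def2-TZVP and 8.3 kcal/mol at ωB97M-V/def2-TZVP, a move by -2.4 kcal/mol. That move has a median of -2.4 kcal/mol in its class (65 steps computed alike) and runs from -3.0 kcal/mol to -1.9 kcal/mol in eight of ten: this step lies inside that span. For a next step of this class computed alike: add the class's median to the barrier at M06-2X/def2-TZVP and allow for 0.6 kcal/mol: in eight of ten or more of these steps the sum lay that near the barrier at ωB97M-V/def2-TZVP. For this step the sum is 8.3 kcal/mol and the barrier at ωB97M-V/def2-TZVP 8.3 kcal/mol: 0.0 kcal/mol apart, within the allowance; without the median added the miss is 2.4 kcal/mol; this step is one of the 65 steps counted.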